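The bonds to be made and broken are read from the labelled atoms of `C1CC1/[CH:2]=[CH:9]/[CH:4]=[CH2:8].O=C[C:5](Br)=[CH2:6]>>O=C[C@:5]1(Br)[C@H:2](C2CC2)[CH:9]=[CH:4][CH2:8][CH2:6]1`. The step drawn here, read from left to right, is a Diels-Alder reaction. C8-C6 forms between the two methylene ends, C8 of the diene and C6 of the dienophile. C2-C5 is the second new bond, and it joins the diene carbon C2 to the dienophile carbon C5. The diene on the left is an open chain in which the double bonds C9-C2 and C8-C4 are linked through the single bond C4-C9. Its carbon C2 carries the cyclopropyl group and one hydrogen, and the double bond C9-C2 is drawn trans. The dienophile is a small aldehyde: C5 carries a bromine atom and the formyl group and stands double-bonded to the methylene carbon C6. The right side holds one molecule with a ring of six carbons, in the sequence C5, C2, C9, C4, C8, C6. C9-C2, C8-C4 and C6-C5 each drop to a single bond, and C4-C9 rises to a double bond. In the product, C5 bears the bromine atom and the formyl group, and C2 bears the cyclopropyl group and a hydrogen. Both are stereocentres, each drawn with a defined configuration. The geometries come from B3LYP-D3(BJ)/def2-SVP and stay the same at both levels; each reaction energy is taken between the separate, relaxed molecules of the two sides; the energies are electronic, in the gas phase. At B3LYP-D3(BJ)/def2-SVP this step's reaction energy is -45.0 kcal/mol; at B3LYP-D3(BJ)/def2-TZVP it is -37.0 kcal/mol; the shift is +8.0 kcal/mol. In this class, with 4,069 steps counted, the shift has its median at +7.6 kcal/mol; +5.0 kcal/mol to +8.9 kcal/mol holds eight of ten; this step, one of those counted, lies inside that span. On a further step of the class, the class's rule gives its reaction energy at B3LYP-D3(BJ)/def2-TZVP as the one at B3LYP-D3(BJ)/def2-SVP plus 7.6 kcal/mol, with a margin of 2.6 kcal/mol, as far as that span reaches from the median; such a margin covers the move from one level to the other and says nothing of the error left at the second. Worked on this step, -45.0 kcal/mol plus 7.6 kcal/mol makes -37.4 kcal/mol; the value computed at B3LYP-D3(BJ)/def2-TZVP is -37.0 kcal/mol; the difference, 0.4 kcal/mol, is inside the margin. B3LYP-D3(BJ)/def2-TZVP puts this step's reaction energy too high: on the same geometries ωB97M-V/def2-TZVP gives -46.8 kcal/mol.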